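`C[Si](C)(C)[C:4](=[CH2:8])[CH2:5][S@:6](C)=[O:3]>>C[Si](C)(C)[C:4]([CH2:8][O:3][S:6]C)=[CH2:5]`

`C[S@@:6]([CH2:5][C:4](c1ccncc1)=[CH2:8])=[O:3]>>C[S:6][O:3][CH2:8][C:4](c1ccncc1)=[CH2:5]`

Each of the two reactions drawn here, read from left to right, is a [2,3]-sigmatropic rearrangement of an allylic sulfoxide or selenoxide (the Mislow-Evans type).

Both reactions share the same working part: a methyl sulfoxide whose sulfur S6 carries a methyl group, the oxygen O3 and the allylic methylene C5, with C5 joined to C4 and C4 double-bonded to the terminal methylene C8. In the trimethylsilyl member and the 4-pyridyl member alike, C8-O3 forms and C5-S6 breaks. C4-C5 rises to a double bond, C8-C4 drops to a single bond, and S6-O3 drops to a single bond. The five atoms C8, C4, C5, S6 and O3 form the ring of the transition state. The one group that differs sits on C4. In the trimethylsilyl member, C4 carries a silicon atom with three methyl groups; in the 4-pyridyl member, it carries a pyridine ring attached through the carbon opposite the nitrogen. C4 keeps the same three neighbours, and its group sits on the carbon between C5 and C8, right next to the atoms where a bond breaks and a bond forms. Each product is a sulfenate ester: O3 links the methylthio sulfur S6 to the allylic carbon C8, and C5 is the new terminal methylene, with the group still on C4.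

For either member a barrier is the height above the reactant at its lowest located minimum; all barriers here come from one level, B3LYP-D3(BJ)/def2-SVP, in the gas phase; each structure is optimised at B3LYP-D3(BJ)/def2-SVP, and the harmonic frequencies are computed on it at the same level; no lower barrier is named where the two lie within 1.0 kcal/mol; a free energy here means 298.15 K and an ideal gas at 1 atm for every molecule.

The trimethylsilyl member's barrier stands at 16.0 kcal/mol and the 4-pyridyl member's at 11.9 kcal/mol in electronic energy; the 4-pyridyl member's is the lower by 4.1 kcal/mol.

The barriers in free energy are 15.3 kcal/mol for the trimethylsilyl member and 11.8 kcal/mol for the 4-pyridyl member: the two lie 3.5 kcal/mol apart, and the 4-pyridyl member has the lower barrier.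

Going from electronic energy to free energy, the barrier of the trimethylsilyl member moves by -0.7 kcal/mol, that of the 4-pyridyl member by -0.1 kcal/mol; the gap, the 4-pyridyl member's barrier less the trimethylsilyl member's, goes from -4.1 kcal/mol to -3.5 kcal/mol: a move of 0.6 kcal/mol.

Over 156 counted pairs, made of 125 reactions of this class, barriers move by 0.3 kcal/mol in the median, gaps by 0.4 kcal/mol, each taken without its sign; in eight of ten pairs the gap moves by 0.9 kcal/mol at most; counted over the 86 pairs whose gap is called in electronic energy: the same order in free energy in 76, the other order in none, too close to call in 10; this pair is one of those counted.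

For a further pair of this class, what the gap is in electronic energy serves as the estimate in free energy, and 0.9 kcal/mol is what eight of ten keep within; the barriers themselves move no further in this class: 0.3 kcal/mol in the median against 0.4 kcal/mol; the 0.9 kcal/mol comes from the spread of the gaps' moves and holds nothing of the error of the harmonic treatment.

Worked on this pair: a move of 0.6 kcal/mol, within the 0.9 kcal/mol that eight of ten keep; the pair's order holds: the 4-pyridyl member has the lower barrier in electronic energy and in free energy.

How often such an estimate holds was counted on some computed cases of the class; for further cases it may hold less often.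

Outside that comparison, on the same geometries, the more reliable ωB97M-V/def2-TZVP gives electronic barriers of 27.2 kcal/mol for the trimethylsilyl member and 24.3 kcal/mol for the 4-pyridyl member.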